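Which bonds change in `C[C:1]#[N+:2][N-:4]/[CH:9]=[C:10](/C1CCCC1)[CH3:6]>>C/[CH:1]=[N:2]/[N:4]=[CH:9]\[C:10](C1CCCC1)=[CH2:6]`, and where does this step stand in its class? The bond H6-C1 has to be made and the bond H6-C6 has to be broken. As drawn, from left to right, this step is a [1,6] shift of hydrogen from a methyl group, cis to the dipole on the far carbon of the vinyl group, to the nitrile carbon of an N-vinyl nitrile imine, giving an azine. This shift is one of two rival steps of this nitrile imine, and this calculation does not show it to beat the other, ring closure to a 4H-pyrazole.

On the reactant side stands the nitrile imine `C[C:1]#[N+:2][N-:4]/[CH:9]=[C:10](\[CH3:6])C1CCCC1`. Its open chain of reacting atoms runs C1, N2, N4, C9, C10, C6. C1 has two neighbours, a methyl group and N2, and its bond to N2 is drawn triple. N2 bears the formal positive charge and N4 the formal negative charge. N4 is joined to C9 by a single bond. C9 carries one hydrogen and a double bond to C10. C10 holds a cyclopentyl group, a ring of five carbons, and also C6. H6 is one of the three hydrogens on C6.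

On the product side stands the azine `[CH2:6]=[C:10](/[CH:9]=[N:4]\[N:2]=[CH:1]\C)C1CCCC1`, which bears no formal charge. C1 there holds the former H6 and the methyl group. N2-C1 drops to a double bond. C9-N4 rises to a double bond, and C10-C9 drops to a single bond. C6-C10 rises to a double bond, and C6 is left as a methylene end with two hydrogens.

A reaction energy is the difference between the reactant and the product, each at its lowest located minimum; electronic energies in the gas phase are used throughout; the geometries come from B3LYP-D3(BJ)/def2-SVP and stay the same at both levels. The reaction energy of this step is -17.6 kcal/mol at B3LYP-D3(BJ)/def2-SVP, -19.1 kcal/mol at B3LYP-D3(BJ)/def2-TZVP: a shift of -1.5 kcal/mol. Within the class, over 99 counted steps, the shift has its median at -1.4 kcal/mol; -1.9 kcal/mol to -0.7 kcal/mol holds eight of ten; this step, one of those counted, lies inside that span. As to a further step of the class, its reaction energy at B3LYP-D3(BJ)/def2-SVP less 1.4 kcal/mol stands for the one at B3LYP-D3(BJ)/def2-TZVP, with a margin of 0.7 kcal/mol, that span's farthest reach from its median; that margin is on the change of level alone. This step by the rule: -17.6 kcal/mol less 1.4 kcal/mol comes to -19.0 kcal/mol; the value computed at B3LYP-D3(BJ)/def2-TZVP is -19.1 kcal/mol, a gap of 0.1 kcal/mol, inside the margin; if the 1.4 kcal/mol is left out, the gap comes to 1.5 kcal/mol.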